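`Br[C:1]#[N+:2][O-:7].COC[C:4](C(F)F)=[O:3]`

The ring of reacting atoms at the saddle point has five members: C1, N2, O7, C4 and O3. I start from the scheme, as with any reaction drawn on a page: `Br[C:1]#[N+:2][O-:7].COC[C:4](C(F)F)=[O:3]>>COC[C@@:4]1(C(F)F)[O:7][N:2]=[C:1](Br)[O:3]1`. As drawn, from left to right, this step is a 1,3-dipolar cycloaddition of a nitrile oxide to a carbonyl group.

Take the left side. The nitrile oxide, `[O-:7][N+:2]#[C:1]Br`, is a short chain of four heavy atoms. Bromine sits on C1, a triple bond ties C1 to N2, and a single bond ties N2 to O7. N2 carries the formal plus charge and O7 the formal minus charge. C1 has bromine as its one substituent, and O7 is the open end of the chain.

The ketone, `COC[C:4](=[O:3])C(F)F`, has its carbonyl group between C4 and O3. C4 carries two carbon groups. One is a difluoromethyl group, whose carbon sits directly on C4 and holds two fluorines and one hydrogen. The other is a methoxymethyl group, with its methylene on C4, then the ether oxygen, then a methyl group. So the two fluorines and the ether oxygen all stand two bonds away from C4. O3 carries nothing apart from C4.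

Now the right side. The product, `COC[C@@:4]1(C(F)F)[O:7][N:2]=[C:1](Br)[O:3]1`, is one molecule built around a five-membered ring. Walk round it from C4: to O7, to N2, to C1, to O3, and back to C4. The ring holds two oxygens, one nitrogen and two carbons.

Two new bonds close that ring. C1-O3 forms, joining the carbon of the nitrile oxide to the oxygen of the ketone. O7-C4 forms, joining the oxygen of the nitrile oxide to the carbonyl carbon. C1-N2 is drawn triple on the left and double on the right. O3-C4 drops to a single bond. O7-N2 is drawn single on both sides, and the formal charges on N2 and O7 are gone in the product.

The substituents all stay where they were. Bromine remains on C1, now a ring carbon with a double bond to N2. C4 now carries four different groups: O3, O7, the difluoromethyl group and the methoxymethyl group. The drawing gives C4 one definite handedness.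

How far a bond has come means the share that it has made of its change in Wiberg bond order between the path's two ends; energies are electronic, at B3LYP-D3(BJ)/def2-SVP, in the gas phase, counted from the complex of the two partners. 12.2 kcal/mol is the barrier, -33.1 kcal/mol the reaction energy. At the saddle point C1-O3 measures 2.04 Å (bond order 0.26) and O7-C4 measures 2.07 Å (bond order 0.30). The 56 steps of its class, computed alike, have a median of 30% for how far the two forming bonds have come at the saddle point, and eight of ten lie between 27% and 31%; here it is 28% on the mean: this step lies at the lower edge of that span, within a point of its end. Of these steps the half with a reaction energy of -28.4 kcal/mol or under has its saddle points at a median of 29%, the other half at 31%: in this class the bonds have come less far at the saddle points of the more downhill steps; this step is of the more downhill half. Three classes computed alike, in the order of their median reaction energies, each with that median and with the median of how far the bonds have come at its saddle points: a gas-phase shift of a hydrogen from oxygen to silicon within the Lewis adduct of a silylene with a single water or alcohol molecule, the second half of the insertion into the O-H bond, 99 steps: -55.3 kcal/mol, 60%; this step's class, 56 steps: -28.4 kcal/mol, 30%; an uncatalysed transfer of two hydrogens from an alcohol to a carbonyl group, 125 steps: +6.0 kcal/mol, 51%. Eight of ten or more of the steps of this step's class keep within 3 points of its median; allow for as much on a next step of the class; less far the more downhill that next step is. With the geometries unchanged, a better level, ωB97M-V/def2-TZVP, gives this step a reaction energy of -42.3 kcal/mol. At ωB97M-V/def2-TZVP the median reaction energy for this step's class would be about -38 kcal/mol in place of -28.4 kcal/mol.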